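Start with what the drawing can vouch for. The nitrile oxide `Fc1ccc([C:6]#[N+:7][O-:4])cc1` has three reacting atoms in a row: C6 carries the fluorophenyl ring, N7 bears the formal positive charge and O4 the formal negative one. The alkyne `C1CC1[C:9]#[CH:2]` has two ends that differ: C9 carries the cyclopropyl group, and C2 carries a hydrogen. Each molecule thus brings one substituent to a reacting atom, and the open question is which ends meet.

What does each pairing commit the atoms to? On the substituted carbon at carbon path, drawn as `Fc1ccc([C:6]#[N+:7][O-:4])cc1.C1CC1[C:9]#[CH:2]>>Fc1ccc(-[c:6]2[n:7][o:4][cH:2][c:9]2C2CC2)cc1`, C6-C9 and O4-C2 form. Its product `Fc1ccc(-c2nocc2C2CC2)cc1` has the cyclopropyl group on the ring carbon bonded to the carbon with the fluorophenyl ring. On the substituted carbon at oxygen path, drawn as `Fc1ccc([C:6]#[N+:7][O-:4])cc1.C1CC1[C:9]#[CH:2]>>Fc1ccc(-[c:6]2[n:7][o:4][c:9](C3CC3)[cH:2]2)cc1`, C6-C2 and O4-C9 form. Its product `Fc1ccc(-[c:6]2[cH:2][c:9](C3CC3)[o:4][n:7]2)cc1` has the cyclopropyl group on the ring carbon bonded to O4, with the hydrogen-bearing C2 between that carbon and C6. Two bonds form on each path, and each product is a five-membered ring of C6, N7, O4, C2 and C9.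

The drawings fix the bonds and leave the energies open. What could be expected from the structures alone? The forecaster reasoned that the largest coefficients would sit on C6 and on the terminal C2. It argued that C9 beside C6 would put two substituents on neighbouring forming centres and that this would carry a penalty. The forecaster thought that mild donation from the cyclopropyl group would make C2 the nucleophilic end. The forecaster expected that the substituted carbon at oxygen path would have the lower barrier.

One convention has to be pinned down: read every energy as electronic energy at ωB97M-V/def2-TZVP on geometries from B3LYP-D3(BJ)/def2-SVP in the gas phase unless the sentence names something else, and every barrier as measured from the separated molecules. The blind forecast that the substituted carbon at oxygen path would have the lower barrier does not hold: the barrier in electronic energy above the separated molecules at ωB97M-V/def2-TZVP//B3LYP-D3(BJ)/def2-SVP in the gas phase on the substituted carbon at oxygen path, 14.7 kcal/mol, and that on the substituted carbon at carbon path, 15.6 kcal/mol, are about the same.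

Barriers alone leave open what the two saddle points look like. The reacting atoms form a ring of five atoms on each path. How far apart are the ends at that stage? The optimised structure of one path has 2.25 Å for C6-C9 and 2.26 Å for O4-C2 at the transition state of the substituted carbon at carbon path. Its rival has 2.20 Å for C6-C2 and 2.43 Å for O4-C9 at the transition state of the substituted carbon at oxygen path.

Distances leave open how much of each bond has come into being. A second measure is needed, and the bond orders are of Wiberg's kind, in the IAO basis, at B3LYP-D3(BJ)/def2-SVP. On that measure, the mean share of their change in bond order that the two forming bonds have made at the transition state of the substituted carbon at oxygen path, 18%, and that at the transition state of the substituted carbon at carbon path, 20%, are about the same. Where do these saddle points sit on their paths? The transition state is early in both paths.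

Are the two new bonds shared out evenly within a path? The calculation has the synchronicity at the transition state of the substituted carbon at oxygen path, 0.80, is smaller than that at the transition state of the substituted carbon at carbon path, 0.94. For the pair on the path with the cyclopropyl carbon at C6, C6-C9 and O4-C2 are about equally far along at the transition state of the substituted carbon at carbon path.

Does the energy gap allow a ranking? The barrier in electronic energy above the separated molecules at ωB97M-V/def2-TZVP//B3LYP-D3(BJ)/def2-SVP in the gas phase of the substituted carbon at carbon path and that of the substituted carbon at oxygen path lie 0.9 kcal/mol apart, which counts as about the same. The substituted carbon at oxygen path and the substituted carbon at carbon path lie too close to name a winner.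

Each path ends at its own five-membered ring, and for these rings the reaction energy in electronic energy between the separate, relaxed molecules of the two sides at ωB97M-V/def2-TZVP//B3LYP-D3(BJ)/def2-SVP in the gas phase on the substituted carbon at carbon path, -82.6 kcal/mol, is higher than that on the substituted carbon at oxygen path, -86.7 kcal/mol.

One check remains for the sceptic: what does the functional used for the geometries say on its own? The barrier in electronic energy above the separated molecules at B3LYP-D3(BJ)/def2-SVP in the gas phase on the substituted carbon at oxygen path, 10.6 kcal/mol, is lower than that on the substituted carbon at carbon path, 11.8 kcal/mol.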